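On the left of `[H]/[N:7]=[CH:5]\[CH2:3][CH:2](O)[CH3:4]>>O[CH:2]=[CH2:4].[NH2:7][CH:5]=[CH2:3]`, a hydroxyl group and one hydrogen sit on C2, the methyl carbon C4 hangs from C2, and the methylene carbon C3 links C2 to the imine carbon C5. C5 carries one hydrogen and a double bond to N7, and N7 carries a hydrogen of its own. The reactant `[H]/[N:7]=[CH:5]\[CH2:3][CH:2]([CH3:4])O` is therefore an open-chain imine with a secondary alcohol, and a single methylene stands between the alcohol carbon and the imine carbon. C3 and C4 bear nothing but hydrogens beside their bonds to the chain. What is called its class here: steps of two public data sets, computed anew, whose bonds form, break and change in order between the same elements and in the same pattern as this one's.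

In this step one molecule splits into two, the enol `[CH2:4]=[CH:2]O` and the enamine `[CH2:3]=[CH:5][NH2:7]`. H4 is one of the three methyl hydrogens on C4. The C4-H4 bond breaks and the N7-H4 bond forms, which moves H4 from carbon to the imine nitrogen. The C2-C3 bond breaks in the same step, and this cut in the carbon chain is what separates the two products. The hydroxyl group takes no part in the bond changes: it stays on C2 with its own hydrogen. At the saddle point the reacting atoms form a ring of six atoms: N7, C5, C3, C2, C4 and H4. In the products, C2-C4 rises to a double bond, so C2 bears the hydroxyl group on a new double bond. C3-C5 rises to a double bond as well, C5-N7 drops to a single bond, and N7 now bears two hydrogens.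

On geometries from B3LYP-D3(BJ)/def2-SVP throughout: electronic energies in the gas phase, with barriers from the minimum at the reactant end of the path. -0.9 kcal/mol: by so much this step's barrier moves from B3LYP/def2-SVP, 54.8 kcal/mol, to B3LYP-D3(BJ)/def2-SVP, 53.9 kcal/mol. Eight of ten of the 41 steps of its class computed alike show a move between -1.3 kcal/mol and -0.3 kcal/mol, with a median of -0.8 kcal/mol: this step lies inside that span. A next step of this class computed alike: its barrier at B3LYP/def2-SVP plus the class's median, give or take 0.5 kcal/mol, is what to expect at B3LYP-D3(BJ)/def2-SVP: it held in eight of ten or more of these steps. For this step too the sum came within the allowance: 54.0 kcal/mol, 0.1 kcal/mol from its barrier at B3LYP-D3(BJ)/def2-SVP; with nothing added the two barriers lie 0.9 kcal/mol apart; this step is itself among the 41 steps counted.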